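I need the bonds that are made and broken, and I read them off `CC(C)/[CH:7]=[CH:1]/[CH2:8][N+:2](C)(C)[O-:3]>>CC(C)[C@H:7]([CH:1]=[CH2:8])[O:3][N:2](C)C`. C7-O3 forms. C8-N2 breaks. O3 starts on N2. N2 carries the positive formal charge and O3 the negative one. N2 keeps its two methyl groups and stays bonded to O3. C1-C8 rises to a double bond. C7-C1 drops to a single bond. C7 carries the isopropyl group, and it ends as a stereocentre bonded to O3. That is the whole change as drawn.

As drawn, from left to right, this step is a [2,3]-Meisenheimer rearrangement of an allylic amine oxide.

Now I ask three things. How high is the barrier? Which kind of energy do I mean by that word? From which point do I count?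

I fix my terms here: unless something else is named, barriers are counted from the reactant at its lowest located minimum and given in electronic energy, in the gas phase, at ωB97M-V/def2-TZVP//B3LYP-D3(BJ)/def2-SVP.

My reference point is a barrier that comes to 21.2 kcal/mol in electronic energy above the reactant at its lowest located minimum at ωB97M-V/def2-TZVP//B3LYP-D3(BJ)/def2-SVP in the gas phase. That is the bare electronic number, and I go on from it one term at a time.

Zero-point energy is the vibrational energy that a molecule keeps even in its ground vibrational state. With that term included, I have a barrier that comes to 19.8 kcal/mol in electronic energy with zero-point energy above the reactant at its lowest located minimum at ωB97M-V/def2-TZVP//B3LYP-D3(BJ)/def2-SVP in the gas phase. I check the same move with the method of the geometries. At B3LYP-D3(BJ)/def2-SVP in the gas phase, electronic energy with zero-point energy in place of electronic energy lowers the barrier, counted from the reactant at its lowest located minimum, by 1.4 kcal/mol.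

Enthalpy is my next term. Here I write down a barrier that comes to 19.6 kcal/mol in enthalpy above the reactant at its lowest located minimum at ωB97M-V/def2-TZVP//B3LYP-D3(BJ)/def2-SVP in the gas phase. I make the same check again. At B3LYP-D3(BJ)/def2-SVP in the gas phase, enthalpy in place of electronic energy lowers the barrier, counted from the reactant at its lowest located minimum, by 1.6 kcal/mol.

I take the harmonic treatment next and note a barrier that comes to 20.6 kcal/mol in free energy (harmonic, 1 atm) above the reactant at its lowest located minimum at ωB97M-V/def2-TZVP//B3LYP-D3(BJ)/def2-SVP in the gas phase. Once more I make the check. At B3LYP-D3(BJ)/def2-SVP in the gas phase, free energy (harmonic, 1 atm) in place of electronic energy moves the barrier, counted from the reactant at its lowest located minimum, by 0.6 kcal/mol: the two values count as about the same.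

What happens when the low modes get their own treatment? I note a barrier that comes to 20.3 kcal/mol in free energy (low modes after Grimme, 1 atm) above the reactant at its lowest located minimum at ωB97M-V/def2-TZVP//B3LYP-D3(BJ)/def2-SVP in the gas phase. The check comes with it. At B3LYP-D3(BJ)/def2-SVP in the gas phase, free energy (low modes after Grimme, 1 atm) in place of electronic energy moves the barrier, counted from the reactant at its lowest located minimum, by 0.9 kcal/mol: the two values count as about the same.

The standard state is the last term on my list. For the harmonic treatment I write a barrier that comes to 20.6 kcal/mol in free energy (harmonic, 1 M) above the reactant at its lowest located minimum at ωB97M-V/def2-TZVP//B3LYP-D3(BJ)/def2-SVP in the gas phase. For the treated low modes I write a barrier that comes to 20.3 kcal/mol in free energy (low modes after Grimme, 1 M) above the reactant at its lowest located minimum at ωB97M-V/def2-TZVP//B3LYP-D3(BJ)/def2-SVP in the gas phase.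

Now the starting point. The step has one reacting molecule. So far I have counted from that molecule at its lowest located minimum. The path also has a minimum at its reactant end, and that is a starting point of its own. Counting from there, the calculation gives a barrier that comes to 19.6 kcal/mol in electronic energy above the minimum at the reactant end of the path at ωB97M-V/def2-TZVP//B3LYP-D3(BJ)/def2-SVP in the gas phase.

Where does the step lead? I note a -17.2 kcal/mol reaction energy in electronic energy between the minima at the two ends of the path at B3LYP-D3(BJ)/def2-SVP in the gas phase. I end on a -14.3 kcal/mol reaction energy in electronic energy between the minima at the two ends of the path at ωB97M-V/def2-TZVP//B3LYP-D3(BJ)/def2-SVP in the gas phase.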